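How far has the travelling hydrogen got at the saddle point of this step? I start from the drawing: `C[C:10]#[N+:3][CH-:8]/[CH:7]=[C:9](/c1cc(F)cc(F)c1)[CH3:1]>>C/[CH:10]=[N:3]/[CH:8]=[CH:7]\[C:9](c1cc(F)cc(F)c1)=[CH2:1]`. As drawn, from left to right, this step is a [1,6] shift of hydrogen from a methyl group, cis to the dipole on the far carbon of the vinyl group, to the nitrile carbon of a C-vinyl nitrile ylide, giving a 2-azatriene.

I read the labels one at a time. H1 sits on C1, in the methyl group on C9. C9 also carries a phenyl ring with two fluorines, and it is double-bonded to C7. The chain from C1 to C10 runs through C9, C7, C8 and N3. C10 is the nitrile carbon, triple-bonded to N3, and it carries the other methyl group. N3 is drawn with a positive charge and C8 with a negative one.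

Now the bookkeeping. H1-C10 forms. H1-C1 breaks. C1-C9 rises to a double bond. C9-C7 drops to a single bond. C7-C8 rises to a double bond. N3-C10 drops from a triple to a double bond. I commit to that list and ask what is open. Is there any intermediate on the way? Where does H1 stand between its two carbons? What happens along the chain meanwhile?

The intermediate comes first. The path runs in one stage. The crossing has a single imaginary frequency of 1010i cm-1.

Next, the position of H1. The old bond starts with H1-C1 measuring 1.10 Å at the reactant end of the path. The new bond ends with H1-C10 measuring 1.11 Å at the product end of the path. Between these two ends, H1-C10 at the transition state, 1.44 Å, is longer than H1-C1, 1.29 Å.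

Lengths alone leave me short of a measure of progress, and I want one. The charges are IAO charges and the bond orders are of Wiberg's kind, in the IAO basis, at B3LYP-D3(BJ)/def2-SVP. The optimised structure has a bond order of 0.38 for H1-C10 at the transition state and a bond order of 0.55 for H1-C1. H1-C10 has made 41% of its change in bond order, and H1-C1 has made 43% of its change in bond order. H1-C1 and H1-C10 are about equally far along at the transition state. The saddle point is central.

What about the chain? I find a bond order of 1.23 for C1-C9 at the transition state, a bond order of 1.45 for C9-C7 and a bond order of 1.35 for C7-C8. The bond from N3 to C8 is drawn single on both sides, and I check it as well: the computed structure has a bond order of 1.38 for N3-C8.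

What charge does H1 carry across? I put 0.13 e on H1 at the reactant end of the path beside 0.12 e on H1 at the transition state. The carbon it leaves has -0.39 e on C1 at the reactant end of the path and -0.36 e on C1 at the transition state. The carbon it reaches has 0.00 e on C10 at the reactant end of the path and 0.05 e on C10 at the transition state.

That settles the structure. Now the energy, and I fix my terms: here the level is ωB97M-V/def2-TZVP//B3LYP-D3(BJ)/def2-SVP in the gas phase, energies are told in free energy (harmonic, 1 atm) and a barrier is measured from the minimum at the reactant end of the path, save where something else is named. How high is the climb, and how much does the number depend on the method? Level after level on the same structures (the saddle point and the minima on both sides, from B3LYP-D3(BJ)/def2-SVP), the barrier in free energy (harmonic, 1 atm) above the minimum at the reactant end of the path in the gas phase reads 10.6 kcal/mol at B3LYP-D3(BJ)/def2-SVP, 11.7 kcal/mol at B3LYP/6-31G(d), 10.4 kcal/mol at B3LYP-D3(BJ)/6-31G(d), 12.6 kcal/mol at M06-2X/6-311+G(d,p) and 12.0 kcal/mol at ωB97M-V/def2-TZVP.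

Where does the step end? The calculation arrives at a reaction energy of -22.5 kcal/mol in free energy (harmonic, 1 atm) between the minima at the two ends of the path at ωB97M-V/def2-TZVP//B3LYP-D3(BJ)/def2-SVP in the gas phase.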